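Student: How far along its path does the saddle point of this step lie, and does the step go with others of its kind?

Tutor: Read the groups straight off the drawing, `COC(=O)[C@:2]12[CH:3]=[CH:10][C@H:6]([C:1](=O)[O:5]1)[C:7](OC)=[CH:4]2>>COC(=O)[c:2]1[cH:3][cH:10][cH:6][c:7](OC)[cH:4]1.O=[C:1]=[O:5]`. C2 carries the methyl ester group and is also bonded to O5, C3 and C4, so it has no hydrogen. C6 carries one hydrogen and is bonded to C1, C10 and C7. Right next to C6 stands C7, which bears the methoxy group. C7 is doubly bonded to C4, and C4 carries one hydrogen and is joined to C2. On the other side of the molecule, C3 and C10 each carry one hydrogen and are joined by a double bond. C1 is a carbonyl carbon with a doubly bonded oxygen of its own, and O5 links C1 to C2. The reactant is therefore bicyclic: C2 and C6 are the two atoms where three bridges meet, one made of C3 and C10, one of C4 and C7, and one of C1 and O5. The six carbons C2, C3, C10, C6, C7 and C4 make up a six-membered ring. As drawn, from left to right, this step is a retro-Diels-Alder loss of carbon dioxide from the bicyclic adduct of a 2-pyrone and an alkyne.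

Now follow the bonds, one at a time. Two bonds break: C6-C1 and C2-O5. No bond forms between atoms that were apart in the reactant. With those two bonds broken, C1, O5 and the carbonyl oxygen leave as carbon dioxide, `O=[C:1]=[O:5]`, and O5-C1 gains double-bond character. The six-membered carbon ring stays behind as the benzene ring of `COC(=O)[c:2]1[cH:3][cH:10][cH:6][c:7](OC)[cH:4]1`. The methyl ester group keeps its place on C2 and the methoxy group keeps its place on C7, with C4 between them, and C6 keeps its hydrogen as a ring carbon. Each of the two groups stays whole through the step. The two breaking bonds differ in kind: C6-C1 is a carbon-carbon bond and C2-O5 a carbon-oxygen bond, and each links the ring to the departing unit.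

At B3LYP-D3(BJ)/def2-SVP in the gas phase: electronic energies, counted from the minimum at the reactant end of the path; a bond's progress is the share made of its change in Wiberg bond order between the path's two ends. The step has a barrier of 10.0 kcal/mol and a reaction energy of -58.0 kcal/mol. At the saddle point C6-C1 measures 1.68 Å (bond order 0.73) and C2-O5 measures 1.92 Å (bond order 0.45). The 372 steps of its class, computed alike, have a median of 39% for how far the two breaking bonds have come at the saddle point, and eight of ten lie between 36% and 41%; here it is 34% on the mean: this step lies under the lower end of that span. Halved at the median of their reaction energies, -53.4 kcal/mol, these steps show a median of 39% at the saddle points of the more downhill half and of 39% in the other half: within a point of each other: in this class the two halves do not part; this step is of the more downhill half. Three classes, computed alike and ordered by their median reaction energies, each with that median and, behind it, the median of how far the bonds have come at its saddle points: this step's own class, 372 steps: -53.4 kcal/mol, 39%; 153 steps of the kind a hetero-Diels-Alder reaction of a heterodiene with an alkene: -28.7 kcal/mol, 36%; 78 steps of the kind a [2,3]-sigmatropic rearrangement of a propargylic sulfenate to an allenyl sulfoxide: +4.1 kcal/mol, 50%. In 0 of every 100 steps of this step's class the bond that stands in C6-C1's place is further along at the saddle point than the one in C2-O5's, in 83 the other way round; in 17 the two are level or no call can be made; in this step C2-O5 is the further along. In this step's class the bonds have come within 3 points of the class's median in eight of ten or more of the steps: so much to allow for on a next step of the class. On the same geometries the more reliable ωB97M-V/def2-TZVP gives this step a barrier of 15.3 kcal/mol and a reaction energy of -51.0 kcal/mol. At ωB97M-V/def2-TZVP the median reaction energy for this step's class would be about -48 kcal/mol in place of -53.4 kcal/mol. At ωB97M-V/def2-TZVP the median reaction energy for the [2,3]-sigmatropic rearrangement of a propargylic sulfenate to an allenyl sulfoxide would be about -4 kcal/mol in place of +4.1 kcal/mol, so over half of the steps counted for it are downhill, not uphill.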